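Which of the two orientations in which the diazo compound `CCC(C)=[N+]=[N-]` can add across the alkyne `C#CCC` has the lower barrier, and by how much?

In `CC[C:8](C)=[N+:3]=[N-:9]` the diazo carbon C8 carries a methyl and an ethyl group and is joined to N3, which is joined to the terminal nitrogen N9. N3 carries the positive formal charge and N9 the negative one. In `CC[C:1]#[CH:4]` the triple bond links C1, which bears an ethyl group, to C4, which bears a hydrogen. Each product holds a ring of five atoms: C8, N3, N9, C1 and C4. The two orientations give a fork. The path named substituted carbon at nitrogen forms C8-C4 and N9-C1 and gives `CC[C@@:8]1(C)[N:3]=[N:9][C:1](CC)=[CH:4]1`. The path named substituted carbon at carbon forms C8-C1 and N9-C4 and gives `CC[C@@:8]1(C)[N:3]=[N:9][CH:4]=[C:1]1CC`. In both paths C8-N3 drops to a single bond and C1-C4 drops to a double bond.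

The forecaster reasoned that the alkyl groups on C8 would push electron density toward that carbon and make it the nucleophilic end of the dipole. It expected the ethyl group on C1 to polarise the triple bond so that C4 would be the better site for nucleophilic attack, a premise that is probably mistaken, since an alkyl group tends to make the terminal carbon the more electron-rich end. The forecaster argued that electronics would therefore pair C8 with C4 and N9 with C1. The forecaster reasoned that on the other path C8 would have to approach the ethyl-bearing C1, so that the alkyl groups of both partners would converge on one forming bond. It judged that the two effects would reinforce each other. The forecaster expected that the substituted carbon at nitrogen path would have the lower barrier, and it guessed a value for the gap.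

For the energies, the level is ωB97M-V/def2-TZVP//B3LYP-D3(BJ)/def2-SVP in the gas phase and the energies are given in electronic energy, unless something else is named; a barrier is counted from the separated molecules. The blind forecast that the substituted carbon at nitrogen path would have the lower barrier holds: the barrier in electronic energy above the separated molecules at ωB97M-V/def2-TZVP//B3LYP-D3(BJ)/def2-SVP in the gas phase on the substituted carbon at nitrogen path, 11.9 kcal/mol, is lower than that on the substituted carbon at carbon path, 14.2 kcal/mol. On the size of the gap, the blind forecast of 3.0 kcal/mol for the gap by which the substituted carbon at nitrogen path would lie below the other, both barriers taken in electronic energy above the separated molecules at ωB97M-V/def2-TZVP//B3LYP-D3(BJ)/def2-SVP in the gas phase, came out 0.7 kcal/mol too large, which counts as a hit.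

Each path runs through a transition state in which the reacting atoms form a ring of five atoms. For how far each bond has come, bond orders are Wiberg bond orders in the IAO basis, at B3LYP-D3(BJ)/def2-SVP. The optimised saddle point on the way to `CC[C:1]1=[CH:4][C@@:8](C)(CC)[N:3]=[N:9]1` has C8-C4 at 2.24 Å and N9-C1 at 2.38 Å at the transition state of the substituted carbon at nitrogen path. C8-C4 has made 28% of its change in bond order, and N9-C1 has made 21% of its change in bond order. Turning to the route that ends in `CC[C:1]1=[CH:4][N:9]=[N:3][C@:8]1(C)CC`, the saddle point has C8-C1 at 2.31 Å and N9-C4 at 2.28 Å at the transition state of the substituted carbon at carbon path. C8-C1 has made 28% of its change in bond order, and N9-C4 has made 23% of its change in bond order. As to the position on the path, the transition state is early in both paths.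

Put side by side, the barrier in electronic energy above the separated molecules at ωB97M-V/def2-TZVP//B3LYP-D3(BJ)/def2-SVP in the gas phase of the substituted carbon at carbon path lies 2.3 kcal/mol above that of the substituted carbon at nitrogen path. The substituted carbon at nitrogen path is favoured over the substituted carbon at carbon path, of the paths computed. The two products come next: the reaction energy in electronic energy between the separate, relaxed molecules of the two sides at ωB97M-V/def2-TZVP//B3LYP-D3(BJ)/def2-SVP in the gas phase on the substituted carbon at nitrogen path, -60.7 kcal/mol, and that on the substituted carbon at carbon path, -60.6 kcal/mol, are about the same. A second pair of barriers stands beside these: the barrier in electronic energy above the separated molecules at B3LYP-D3(BJ)/def2-SVP in the gas phase on the substituted carbon at nitrogen path, 8.9 kcal/mol, is lower than that on the substituted carbon at carbon path, 11.1 kcal/mol.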